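Two molecules, and two ways to join them. `C/[N:3]=[N+:1](\C)[N-:7]C(=O)C(F)(F)F` is a chain of three nitrogens: N3 carries a methyl group and a double bond to N1, N1 carries a methyl group and the formal positive charge, and N7 carries the trifluoroacetyl group and the formal negative charge. `[CH:4]#[C:2]c1ccoc1` is a furan ring with an alkyne on it: C2 is the alkyne carbon joined to the ring, and C4 is the terminal carbon with its hydrogen. N3 and N7 are the ends of the chain, C2 and C4 the ends of the triple bond, so a ring of five atoms can close across them.

The ends can pair in two ways. On path 1, N3-C4 and N7-C2 form: `C/[N:3]=[N+:1](\C)[N-:7]C(=O)C(F)(F)F.c1cc([C:2]#[CH:4])co1>>C[N:3]1[N:1](C)[N:7](C(=O)C(F)(F)F)[C:2](c2ccoc2)=[CH:4]1`. On path 2, N3-C2 and N7-C4 form: `C/[N:3]=[N+:1](\C)[N-:7]C(=O)C(F)(F)F.c1cc([C:2]#[CH:4])co1>>C[N:3]1[N:1](C)[N:7](C(=O)C(F)(F)F)[CH:4]=[C:2]1c1ccoc1`. On both paths N3-N1 drops to a single bond and C2-C4 drops to a double bond. The two products differ in where the furan ring ends up: in `C[N:3]1[CH:4]=[C:2](c2ccoc2)[N:7](C(=O)C(F)(F)F)[N:1]1C` it stands on the ring carbon joined to N7, and in `C[N:3]1[C:2](c2ccoc2)=[CH:4][N:7](C(=O)C(F)(F)F)[N:1]1C` on the ring carbon joined to N3.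

Progress along a bond needs a measure, and here by bond order is meant the Wiberg bond order in the IAO basis, at B3LYP-D3(BJ)/def2-SVP. So the open questions are plain. How far has each new bond come at each transition state? How high is each barrier? Which path has the lower barrier, and by how much? And what else sets the two transition states apart?

Start with path 1, where N3 meets the terminal C4 and N7 meets C2, the carbon with the furan ring. The reacting atoms form a ring of five atoms at the saddle point. In the optimised structure, N7-C2 at the transition state of path 1, 2.67 Å, is longer than N3-C4, 1.92 Å. In bond order, N3-C4 has made 41% of its change in bond order at the transition state of path 1, and N7-C2 has made 13% of its change in bond order.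

Path 2 swaps the pairing: N3 meets C2, the carbon with the furan ring, and N7 meets the terminal C4. Its ring has the same five reacting atoms. In this optimised structure, N7-C4 at the transition state of path 2, 2.06 Å, is shorter than N3-C2, 2.24 Å. In bond order, N3-C2 has made 27% of its change in bond order at the transition state of path 2, and N7-C4 has made 35% of its change in bond order.

Now the heights of the two saddle points. Barriers are counted from the separated molecules; unless something else is named they are given in electronic energy, in the gas phase, at ωB97M-V/def2-TZVP//B3LYP-D3(BJ)/def2-SVP. Set side by side in the calculation, going from path 1 to path 2 lowers the barrier in electronic energy above the separated molecules at ωB97M-V/def2-TZVP//B3LYP-D3(BJ)/def2-SVP in the gas phase by 3.4 kcal/mol, from 15.8 kcal/mol to 12.4 kcal/mol. With both barriers in view, path 2 is favoured over path 1, of the paths computed.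

Back on path 1, how are the two new bonds balanced at the saddle point? N3-C4 is further along than N7-C2 at the transition state of path 1. Next, the place of each saddle point on the way from the two starting molecules to the ring: how close to the start does it lie? The transition state is early in both paths.

Then the two products, the rings that differ in the place of the furan ring. How do their energies compare? The reaction energy in electronic energy between the separate, relaxed molecules of the two sides at ωB97M-V/def2-TZVP//B3LYP-D3(BJ)/def2-SVP in the gas phase on path 1, -60.9 kcal/mol, is higher than that on path 2, -62.2 kcal/mol.

One last question goes to the method that produced the geometries: how do the two barriers read there? The barrier in electronic energy above the separated molecules at B3LYP-D3(BJ)/def2-SVP in the gas phase on path 1, 6.7 kcal/mol, and that on path 2, 6.2 kcal/mol, are about the same.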